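Notes to self on the four ways these two molecules can join. All four paths start from `CC(=O)[CH:1]=[N+:4]=[N-:8]` and `CCS[CH:5]=[CH2:3]`. In the ketone, C1 and N8 are the two ends of the chain C1, N4, N8. In the sulfide, C3 and C5 are the two alkene carbons, and the ethylthio group sits on C5. Every path makes two new bonds, joining C1 and N8 to C3 and C5, and the product is a five-membered ring of C1, N4, N8, C3 and C5. C1-N4 drops to a single bond, and so does C3-C5. At every transition state the reacting atoms form a ring of five atoms, and every one is s-trans: the oxygen of the carbonyl group on C1 stands on the side of its bond to C1 away from the double bond C1-N4.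

The fork is about which end meets which carbon, and about the configuration at C5. Path 1 is drawn as `CC(=O)[CH:1]=[N+:4]=[N-:8].CCS[CH:5]=[CH2:3]>>CCS[C@@H:5]1[N:8]=[N:4][C@@H:1](C(C)=O)[CH2:3]1`, where C1-C3 and N8-C5 form. Path 3 is drawn as `CC(=O)[CH:1]=[N+:4]=[N-:8].CCS[CH:5]=[CH2:3]>>CCS[C@H:5]1[C@@H:1](C(C)=O)[N:4]=[N:8][CH2:3]1`, where C1-C5 and N8-C3 form. Path 4 makes the same two bonds as path 3 and ends at `CCS[C@H:5]1[CH2:3][N:8]=[N:4][C@@H:1]1C(C)=O`, with the opposite configuration at C5. Path 2 makes the same two bonds as path 1 and ends at `CCS[C@@H:5]1[CH2:3][C@H:1](C(C)=O)[N:4]=[N:8]1`, again with the opposite configuration at C5.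

Open questions: how far have the new bonds come at each transition state, how high is each barrier, and do the two bond pairings separate the paths?

For the progress figures, the bond orders are of Wiberg's kind, in the IAO basis, at B3LYP-D3(BJ)/def2-SVP. For the energies, unless the sentence names something else, read every energy as electronic energy at ωB97M-V/def2-TZVP on geometries from B3LYP-D3(BJ)/def2-SVP in the gas phase and every barrier as measured from the separated molecules.

Path 1 first. Its saddle point shows lengths of 2.16 Å for C1-C3 and 2.27 Å for N8-C5 at the transition state of path 1, with a synchronicity of 0.90 at the transition state of path 1. Here on average the two forming bonds stand at 36% of their change in bond order at the transition state of path 1. Path 1 has a barrier of 19.0 kcal/mol in electronic energy above the separated molecules at ωB97M-V/def2-TZVP//B3LYP-D3(BJ)/def2-SVP in the gas phase on path 1.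

Path 3 has its own pair of bonds to look at. The optimised structure has lengths of 2.29 Å for C1-C5 and 2.08 Å for N8-C3 at the transition state of path 3, with a synchronicity of 0.92 at the transition state of path 3. Here on average the two forming bonds stand at 39% of their change in bond order at the transition state of path 3. Path 3 comes to a barrier of 20.1 kcal/mol in electronic energy above the separated molecules at ωB97M-V/def2-TZVP//B3LYP-D3(BJ)/def2-SVP in the gas phase on path 3.

Path 4 makes that same pair. Its saddle point shows lengths of 2.25 Å for C1-C5 and 2.12 Å for N8-C3 at the transition state of path 4, with a synchronicity of 0.94 at the transition state of path 4. Here on average the two forming bonds stand at 37% of their change in bond order at the transition state of path 4. Path 4 has a barrier of 19.2 kcal/mol in electronic energy above the separated molecules at ωB97M-V/def2-TZVP//B3LYP-D3(BJ)/def2-SVP in the gas phase on path 4.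

Path 2 goes back to the pairing of path 1. In the calculation it has lengths of 2.16 Å for C1-C3 and 2.27 Å for N8-C5 at the transition state of path 2, with a synchronicity of 0.90 at the transition state of path 2. Here on average the two forming bonds stand at 36% of their change in bond order at the transition state of path 2. Path 2 shows a barrier of 18.0 kcal/mol in electronic energy above the separated molecules at ωB97M-V/def2-TZVP//B3LYP-D3(BJ)/def2-SVP in the gas phase on path 2.

Now the verdict, with the two paths that share C1-C3 and N8-C5. The barrier in electronic energy above the separated molecules at ωB97M-V/def2-TZVP//B3LYP-D3(BJ)/def2-SVP in the gas phase of path 1 and that of path 2 lie 1.0 kcal/mol apart, which counts as about the same. Path 2 and path 1 lie too close to name a winner.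

Next, set the paths side by side across the two pairings. For path 1 beside path 4, the barrier in electronic energy above the separated molecules at ωB97M-V/def2-TZVP//B3LYP-D3(BJ)/def2-SVP in the gas phase on path 1, 19.0 kcal/mol, and that on path 4, 19.2 kcal/mol, are about the same. For path 4 beside path 3, the barrier in electronic energy above the separated molecules at ωB97M-V/def2-TZVP//B3LYP-D3(BJ)/def2-SVP in the gas phase on path 4, 19.2 kcal/mol, and that on path 3, 20.1 kcal/mol, are about the same. Now path 2 beside path 4 and path 3. From path 2 to path 4 the barrier in electronic energy above the separated molecules at ωB97M-V/def2-TZVP//B3LYP-D3(BJ)/def2-SVP in the gas phase goes up by 1.2 kcal/mol, from 18.0 kcal/mol to 19.2 kcal/mol. Likewise, from path 2 to path 3 the barrier in electronic energy above the separated molecules at ωB97M-V/def2-TZVP//B3LYP-D3(BJ)/def2-SVP in the gas phase goes up by 2.1 kcal/mol, from 18.0 kcal/mol to 20.1 kcal/mol. Across the series there is a range of 2.1 kcal/mol between the lowest and the highest value of the barrier in electronic energy above the separated molecules at ωB97M-V/def2-TZVP//B3LYP-D3(BJ)/def2-SVP in the gas phase in the series.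

Where do the saddle points stand along the way? The transition state is early in all four paths.

For path 4, how do its two forming bonds compare? At the transition state of path 4, N8-C3 and C1-C5 are about equally far along.

And the four products? In rising order of the reaction energy in electronic energy between the separate, relaxed molecules of the two sides at ωB97M-V/def2-TZVP//B3LYP-D3(BJ)/def2-SVP in the gas phase: path 2, -32.8 kcal/mol, and path 1, -32.7 kcal/mol, and path 4, -32.3 kcal/mol, about the same; path 3, -30.7 kcal/mol.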